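`CO[C:8]([O:4][CH2:9][C:5](c1cc(F)cc(F)c1)=[CH2:3])=[S:1]`

S1-C3 has to be made and O4-C9 has to be broken in `CO[C:8]([O:4][CH2:9][C:5](c1cc(F)cc(F)c1)=[CH2:3])=[S:1]>>CO[C:8](=[O:4])[S:1][CH2:3][C:5](c1cc(F)cc(F)c1)=[CH2:9]`. The step drawn here, read from left to right, is a [3,3] rearrangement of an O-allylic thiono compound to the S-allylic thiolo compound, drawn as one step. I start on the left of the drawing, with the reactant `[CH2:3]=[C:5]([CH2:9][O:4][C:8](=[S:1])OC)c1cc(F)cc(F)c1`. It is built around C8, a carbon that carries a methoxy group, a double bond to the sulfur S1 and a single bond to the oxygen O4. S1 has C8 as its only neighbour. O4 is tied to the methylene carbon C9, and C9 is tied to C5. C5 carries a phenyl ring with two fluorine atoms, both meta to the ring carbon bound to C5, and it has a double bond to C3, a methylene end with two hydrogens. Read along the chain of the reactant, the reacting atoms run S1, C8, O4, C9, C5, C3, with S1 and C3 at the two ends. On the right stands the product `[CH2:9]=[C:5]([CH2:3][S:1][C:8](=[O:4])OC)c1cc(F)cc(F)c1`, an isomer of the reactant. Here C8 carries the methoxy group, a double bond to O4 and a single bond to S1, and O4 has C8 as its only neighbour. S1 is tied to the methylene carbon C3, and C3 is tied to C5. C5 carries the fluorinated phenyl ring and a double bond to C9, which is now the methylene end. At C8, C8-O4 rises to a double bond and S1-C8 drops to a single bond. At C5, C9-C5 rises to a double bond and C5-C3 drops to a single bond. All energies are electronic energies in the gas phase; the geometries come from B3LYP-D3(BJ)/def2-SVP and stay the same at both levels; reaction energies are differences between the reactant and the product, each at its lowest located minimum. This step's reaction energy is -15.3 kcal/mol at B3LYP-D3(BJ)/def2-SVP and -16.8 kcal/mol at ωB97M-V/def2-TZVP: a shift of -1.5 kcal/mol. Within the class, over 344 counted steps, the median shift is -1.3 kcal/mol and eight of ten fall between -1.9 kcal/mol and -0.8 kcal/mol; this step is among those counted and lies inside that span. On a further step of the class, the reaction energy at ωB97M-V/def2-TZVP is estimated as the one at B3LYP-D3(BJ)/def2-SVP less 1.3 kcal/mol; 0.6 kcal/mol is the margin (how far that span reaches from its median); the margin tells how well the one level can stand in for the other in this class, not how accurate either is. For this step the rule yields -15.3 kcal/mol less 1.3 kcal/mol, that is -16.6 kcal/mol, against -16.8 kcal/mol at ωB97M-V/def2-TZVP, 0.2 kcal/mol away, inside the margin.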